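`CN(C)C(=O)[N-:1]/[N+:8](C)=[N:5]/C.Br[C:9]#[CH:6]`

The bonds N5-C9 and N1-C6 have to be made, and no drawn bond has to be broken, in the step `CN(C)C(=O)[N-:1]/[N+:8](C)=[N:5]/C.Br[C:9]#[CH:6]>>CN(C)C(=O)[N:1]1[N:8](C)[N:5](C)[C:9](Br)=[CH:6]1`.

The step drawn here, read from left to right, is a 1,3-dipolar cycloaddition of an azimine to an alkyne.

The azimine `C/[N:5]=[N+:8](\C)[N-:1]C(=O)N(C)C` supplies a chain of three nitrogen atoms, N1, N8 and N5. N1, at one end of the chain, carries the formal negative charge and the dimethylamide group, to which it is attached through the carbonyl carbon. N8 stands in the middle of the chain; it carries the formal positive charge and a methyl group, and it is joined to N1 by a single bond and to N5 by a double bond. N5, at the other end, carries a methyl group of its own. Bromoacetylene `[CH:6]#[C:9]Br` has two carbon atoms joined by a triple bond: C9 carries the bromine atom and C6 the hydrogen atom. The pairing of the atoms is fixed by the labels: the bromine-bearing carbon C9 is bonded to N5, the end with the methyl group, and the hydrogen-bearing carbon C6 is bonded to N1, the end with the dimethylamide group. N5-N8 drops to a single bond. C9-C6 drops from a triple to a double bond. N8-N1 is drawn as a single bond on both sides of the arrow. The product `CN(C)C(=O)[N:1]1[CH:6]=[C:9](Br)[N:5](C)[N:8]1C` holds a new five-membered ring of N1, N8, N5, C9 and C6, uncharged as drawn, and each ring atom bears the group it bore in the reactants: the dimethylamide group on N1, a methyl group on N8 and on N5, bromine on C9, hydrogen on C6.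

B3LYP-D3(BJ)/def2-SVP, gas phase, for energies, geometries and harmonic frequencies alike; in this class two molecules meet at the saddle point, and both barriers count from the separated molecules. Zero-point energy is what a molecule's vibrations keep at absolute zero; a barrier takes in its change from starting point to saddle point. In electronic energy 8.2 kcal/mol, with zero-point energy 9.3 kcal/mol: this reaction's correction comes to +1.1 kcal/mol. Over 338 counted reactions of the class: a median of +1.0 kcal/mol, +0.7 kcal/mol to +1.3 kcal/mol for four in five. Adding 1.0 kcal/mol to the electronic barrier of each of these reactions gave the one with zero-point energy to within 0.3 kcal/mol in at least four cases in five: the margin to keep. Here: 9.2 kcal/mol by the sum, 9.3 kcal/mol by the calculation: 0.1 kcal/mol apart, inside the margin.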